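A: Start at the reactant end of the path with `C[C:7]1(C)[C:9](c2cccc(F)c2)=[CH:1][CH2:3][S:6]1(=O)=O`. Read round the ring: S6 carries two oxygens and is joined to C7 and to C3. C7 carries two methyl groups and is joined to C9. C9 carries a fluorophenyl ring and is double-bonded to C1, and C1 is joined to the methylene carbon C3. That closes a ring of five atoms.

B: And the other side of the arrow?

A: The whole step as drawn is `C[C:7]1(C)[C:9](c2cccc(F)c2)=[CH:1][CH2:3][S:6]1(=O)=O>>C[C:7](C)=[C:9](c1cccc(F)c1)[CH:1]=[CH2:3].O=[S:6]=O`. As drawn, from left to right, this step is a cheletropic loss of sulfur dioxide from a 3-sulfolene to a diene.

B: Which bonds does the drawing change?

A: Two bonds break, C7-S6 and C3-S6, and both of them end on S6. S6 leaves with its two oxygens. In the carbon skeleton, C7-C9 rises to a double bond, C1-C3 rises to a double bond and C9-C1 drops to a single bond. The four carbons C7, C9, C1 and C3 stay joined in one chain, with the two methyl groups on C7 and the fluorophenyl ring on C9.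

B: So S6 is bonded to C7 and C3 on the left of the arrow and to neither on the right. What is open?

A: Three things: where the transition state lies on the path, how high it stands, and what the two bonds to S6 look like along the way. Two conventions come in here. The bond orders are of Wiberg's kind, in the IAO basis. The level is B3LYP-D3(BJ)/def2-SVP in the gas phase, the energies are given in electronic energy and a barrier is counted from the minimum at the reactant end of the path, unless something else is named. The path runs in one stage.

B: Where does the transition state lie?

A: In the calculation, the transition state is reached at 47% of the stretch of the path in which the bonds change.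

B: And how far have the breaking bonds come there?

A: Early or late is judged here by the bond orders: on average the two breaking bonds have come 57% of their way at the transition state (early under 40%, late over 60%), which makes it central; the place on the way, in per cent of the stretch, is a second measure.

B: How high does it stand?

A: The climb comes out as a barrier that comes to 21.9 kcal/mol in electronic energy above the minimum at the reactant end of the path at B3LYP-D3(BJ)/def2-SVP in the gas phase. Beside it stands a barrier that comes to 35.4 kcal/mol in electronic energy above the minimum at the reactant end of the path at ωB97M-V/def2-TZVP//B3LYP-D3(BJ)/def2-SVP in the gas phase.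

B: Now S6 itself. How long are C7-S6 and C3-S6 just past the saddle point?

A: Around S6, 50% into the stretch of the path in which the bonds change, the electronic energy at B3LYP-D3(BJ)/def2-SVP in the gas phase stands at 21.8 kcal/mol above the minimum at the reactant end of the path; C7-S6 is 2.32 Å long (bond order 0.31), C3-S6 is 2.43 Å long (0.27).

B: And further along the stretch, for C7-S6 and C3-S6?

A: 97% into that stretch the energy stands at 11.6 kcal/mol; C7-S6 is 2.72 Å long (bond order 0.08), C3-S6 is 2.93 Å long (0.04). The point at 97% of that stretch is not the path's end: its energy stands 8.7 kcal/mol above the minimum at the product end of the path. The step carries a reaction energy of 2.9 kcal/mol in electronic energy between the minima at the two ends of the path at B3LYP-D3(BJ)/def2-SVP in the gas phase. B3LYP-D3(BJ)/def2-SVP puts this step's reaction energy too low: on the same geometries ωB97M-V/def2-TZVP gives +14.7 kcal/mol.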